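Start with what hangs on the four carbons that matter in `N/[CH:2]=[CH:4]\[C:7](O)=[C:5](/N)O`. C2 is a chain end that carries an amino group and one hydrogen. C4, next to it, carries only hydrogen. C7 bears a hydroxyl group, and C5, the other chain end, bears both an amino group and a hydroxyl group. The chain runs C2, C4, C7, C5, with double bonds drawn at the two outer positions and a single bond in the middle.

The product `N[C@H:2]1[CH:4]=[C:7](O)[C@@:5]1(N)O` has the two ends tied to each other. C5-C2 forms as the one new bond. C5-C7 drops to a single bond, and C4-C2 drops to a single bond as well. C7-C4 rises to a double bond. C5 keeps its amino and hydroxyl groups and C2 keeps its amino group, so both become carbons with four single bonds. At the saddle point the reacting atoms form a ring of four atoms.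

How high is the climb to that saddle point, and where does the closed product land against the open chain? And, for anyone who wants to quote the number, how much does it move when the same structures are priced by another method?

The bookkeeping comes before any energy: the level is B3LYP-D3(BJ)/def2-SVP in the gas phase and the energies are given in electronic energy, unless something else is named; a barrier is counted from the minimum at the reactant end of the path. For the ring closure the calculation gives a barrier of 55.0 kcal/mol in electronic energy above the minimum at the reactant end of the path at B3LYP-D3(BJ)/def2-SVP in the gas phase. For the product end it gives a reaction energy of 20.1 kcal/mol in electronic energy between the minima at the two ends of the path at B3LYP-D3(BJ)/def2-SVP in the gas phase.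

Next the same method with its added correction term left out. The calculation then gives a barrier of 55.7 kcal/mol in electronic energy above the minimum at the reactant end of the path at B3LYP/def2-SVP//B3LYP-D3(BJ)/def2-SVP in the gas phase. As for the difference, going from B3LYP-D3(BJ)/def2-SVP to B3LYP/def2-SVP//B3LYP-D3(BJ)/def2-SVP, in electronic energy in the gas phase, moves the barrier, counted from the minimum at the reactant end of the path, by 0.7 kcal/mol, which counts as about the same. For the product end it gives a reaction energy of 19.9 kcal/mol in electronic energy between the minima at the two ends of the path at B3LYP/def2-SVP//B3LYP-D3(BJ)/def2-SVP in the gas phase.

The remaining level changes both method and basis set. The calculation gives a barrier of 56.6 kcal/mol in electronic energy above the minimum at the reactant end of the path at M06-2X/def2-TZVP//B3LYP-D3(BJ)/def2-SVP in the gas phase, and for the product end a reaction energy of 15.5 kcal/mol in electronic energy between the minima at the two ends of the path at M06-2X/def2-TZVP//B3LYP-D3(BJ)/def2-SVP in the gas phase. Against the starting value, going from B3LYP-D3(BJ)/def2-SVP to M06-2X/def2-TZVP//B3LYP-D3(BJ)/def2-SVP, in electronic energy in the gas phase, raises the barrier, counted from the minimum at the reactant end of the path, by 1.6 kcal/mol.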